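The groups around the reacting atoms can be read straight off the drawing: `CO[C@@H]1[C@@H](C#N)[C@H:4]2[C:6](=O)[O:9][C@@H:8]1[CH:1]=[CH:7]2>>O=[C:6]=[O:9].CO[C@@H]1[C@@H](C#N)[CH:4]=[CH:7][CH:1]=[CH:8]1`. On the left stands a lactone. The cyano group sits on the ring carbon joined to C4, and the methoxy group sits on the ring carbon joined to C8; those two substituted carbons are bonded to each other. C4 and C8 each carry one hydrogen. Two further links run between these atoms. One passes through the alkene carbons: C4 is joined to C7, C7 is double-bonded to C1, and C1 is joined to C8. The other passes through the lactone: C4 is joined to the carbonyl carbon C6, C6 to the ring oxygen O9, and O9 to C8. In the reaction C4-C6 breaks and C8-O9 breaks, which releases C6, its carbonyl oxygen and O9 as carbon dioxide, where O9-C6 rises to a double bond. The carbon ring that remains becomes a cyclohexadiene: C4-C7 rises to a double bond, C1-C8 rises to a double bond, and C7-C1 drops to a single bond.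

34 reactions that we have computed ourselves make up a card (the numbers of one class's reactions, counted together) of this reaction's class: each is, as drawn, a retro-Diels-Alder loss of carbon dioxide from the bicyclic adduct of a 2-pyrone and an alkene; all of them start from the adduct of 2-pyrone and an (E)-1,2-disubstituted alkene. A barrier counts from the minimum at the reactant end of the path; all energies are electronic, at ωB97M-V/def2-TZVP//B3LYP-D3(BJ)/def2-SVP in the gas phase. The card's barriers: median 39.5 kcal/mol; eight in ten from 38.1 kcal/mol to 40.4 kcal/mol. The card's test on itself: each member is left out in turn and given the median of the others; the mean absolute error is 0.8 kcal/mol, and 94% of the estimates lie within two kcal/mol. The estimate for this reaction is 39.4 kcal/mol: the median of the members beside it. The barrier that the calculation finds for this reaction is 40.0 kcal/mol. Held against the range that eight in ten of the card's barriers fill, this barrier lies inside it. The estimate came out 0.6 kcal/mol too low, a miss smaller than the card's mean error of 0.8 kcal/mol. At the saddle point, for C4-C6 eight of ten of the card's reactions have 1.77 Å to 1.81 Å, the card estimates 1.78 Å, and the calculation gives 1.79 Å; for C8-O9 eight of ten of the card's reactions have 2.15 Å to 2.21 Å, the card estimates 2.18 Å, and the calculation gives 2.18 Å.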